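How high is the barrier of this step, and from where is that number counted?

Let us begin with the drawing: `CC[C:2](=[O:5])/[CH:7]=[C:8](/C)[O:9][C:6](=O)SC>>CC/[C:2]([O:5][C:6](=O)SC)=[CH:7]/[C:8](C)=[O:9]`. On the left, C2 carries an ethyl group and a doubly bonded oxygen, O5. Beside it stands C7, which bears one hydrogen and a double bond to C8. C8 carries a methyl group and O9, and O9 links to C6. C6 holds its own doubly bonded oxygen and a methylthio group. On the right, C6 is bonded to O5, the ethyl-bearing C2 is the enol carbon, and C8 holds O9 as its ketone oxygen. So O5-C6 forms and O9-C6 breaks. In the same step C2-C7 rises to a double bond, C8-O9 rises to a double bond, O5-C2 drops to a single bond and C7-C8 drops to a single bond.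

The step drawn here, read from left to right, is a 1,5-shift of an acyl group between the two oxygens of an enol ester of a 1,3-dicarbonyl compound.

What would one expect from these structures alone? The forecaster pictured O5 adding to C6 as the O9-C6 bond loosened. It reasoned that the sulfur lone pair would make C6 less eager to go tetrahedral than a plain acetyl carbon. Bending the ester into a bridged arrangement should cost further energy. The forecaster concluded that the barrier should lie a little above that of a simple acetyl migration. For the energy of the whole step, the forecaster reasoned that both isomers shared one framework and the same number and type of bonds. It expected only a substituent effect from the swap of ethyl and methyl, with the product marginally favoured.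

Now for the numbers. What follows is electronic energy at ωB97M-V/def2-TZVP on geometries from B3LYP-D3(BJ)/def2-SVP in the gas phase wherever nothing else is named, with each barrier counted from the reactant at its lowest located minimum. The step faces a 19.1 kcal/mol barrier in electronic energy above the reactant at its lowest located minimum at ωB97M-V/def2-TZVP//B3LYP-D3(BJ)/def2-SVP in the gas phase. The blind forecast of 28.0 kcal/mol for the barrier in electronic energy above the reactant at its lowest located minimum at ωB97M-V/def2-TZVP//B3LYP-D3(BJ)/def2-SVP in the gas phase lies 8.9 kcal/mol over the calculated value.

A second starting point is the minimum at the reactant end of the path. From that zero the step shows a 19.1 kcal/mol barrier in electronic energy above the minimum at the reactant end of the path at ωB97M-V/def2-TZVP//B3LYP-D3(BJ)/def2-SVP in the gas phase.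

Next comes the level of theory: the barrier in electronic energy above the reactant at its lowest located minimum in the gas phase, always with the saddle point and the minima on both sides as optimised at B3LYP-D3(BJ)/def2-SVP, comes to 18.4 kcal/mol at B3LYP-D3(BJ)/def2-SVP, 17.2 kcal/mol at B3LYP/6-31G(d), 17.4 kcal/mol at PBE0-D3(BJ)/def2-SVP, 20.2 kcal/mol at ωB97X-D/def2-SVP and 19.1 kcal/mol at ωB97M-V/def2-TZVP. Taken as a shift, in electronic energy in the gas phase, the change from B3LYP-D3(BJ)/def2-SVP to B3LYP/6-31G(d)//B3LYP-D3(BJ)/def2-SVP lowers the barrier, counted from the reactant at its lowest located minimum, by 1.2 kcal/mol. As a second shift, in electronic energy in the gas phase, the change from B3LYP-D3(BJ)/def2-SVP to ωB97X-D/def2-SVP//B3LYP-D3(BJ)/def2-SVP raises the barrier, counted from the reactant at its lowest located minimum, by 1.8 kcal/mol.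

Where does the step lead? The step has a 0.3 kcal/mol reaction energy in electronic energy between the minima at the two ends of the path at ωB97M-V/def2-TZVP//B3LYP-D3(BJ)/def2-SVP in the gas phase. The path also shows a 0.5 kcal/mol reaction energy in electronic energy between the minima at the two ends of the path at B3LYP-D3(BJ)/def2-SVP in the gas phase. The calculation adds a 0.3 kcal/mol reaction energy in electronic energy between the separate, relaxed molecules of the two sides at ωB97M-V/def2-TZVP//B3LYP-D3(BJ)/def2-SVP in the gas phase. On the balance between the two sides, the blind forecast of -0.5 kcal/mol for the reaction energy in electronic energy between the separate, relaxed molecules of the two sides at ωB97M-V/def2-TZVP//B3LYP-D3(BJ)/def2-SVP in the gas phase lies 0.8 kcal/mol under the calculated value and counts as a hit.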